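`C[CH:5](C)[CH:6]=[O:3].O[CH:7]=[O:1]`

You have three bonds to make in this step: C6-H5, C5-O1 and C7-O3. One bond breaks, C5-H5. In the same step, C7-O1 drops to a single bond and C6-O3 drops to a single bond. Your two starting molecules are `C[CH:5](C)[CH:6]=[O:3]` and `[O:1]=[CH:7]O`, and the product is `C[C:5]1(C)[CH2:6][O:3][CH:7](O)[O:1]1`. What do you read off that product? H5 has left C5 and now sits on C6. C5, O1, C7, O3 and C6 make up a five-membered ring, and C7 keeps its hydroxyl group.

Now for the path between them. At the saddle point, the reacting atoms form a ring of six atoms. Where does that structure come from? The saddle point and the minima on both sides were optimised at B3LYP-D3(BJ)/def2-SVP in the gas phase, and every other level you meet today is a single point on those geometries. Two questions are open. How high is the barrier at the geometry's own level? And how far does that number differ from level to level?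

Unless something else is named, an energy here is an electronic energy at B3LYP-D3(BJ)/def2-SVP in the gas phase, and a barrier is counted from the separated molecules. Your two molecules face a 53.7 kcal/mol barrier in electronic energy above the separated molecules at B3LYP-D3(BJ)/def2-SVP in the gas phase in the calculation. Now take the other levels one at a time. The next single point brings a 59.1 kcal/mol barrier in electronic energy above the separated molecules at B3LYP/def2-SVP//B3LYP-D3(BJ)/def2-SVP in the gas phase. What does the dispersion term do here? At B3LYP-D3(BJ)/def2-SVP, in electronic energy, the D3(BJ) dispersion term lowers the barrier, counted from the separated molecules, by 5.3 kcal/mol.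

Turn to another name on the list. A further single point yields a 58.5 kcal/mol barrier in electronic energy above the separated molecules at M06-2X/def2-TZVP//B3LYP-D3(BJ)/def2-SVP in the gas phase. How large is the shift against the geometry's own level? In electronic energy in the gas phase, the change from B3LYP-D3(BJ)/def2-SVP to M06-2X/def2-TZVP//B3LYP-D3(BJ)/def2-SVP raises the barrier, counted from the separated molecules, by 4.8 kcal/mol. One level remains, and for this one the calculation arrives at a 57.4 kcal/mol barrier in electronic energy above the separated molecules at ωB97M-V/def2-TZVP//B3LYP-D3(BJ)/def2-SVP in the gas phase. And its shift? In electronic energy in the gas phase, the change from B3LYP-D3(BJ)/def2-SVP to ωB97M-V/def2-TZVP//B3LYP-D3(BJ)/def2-SVP raises the barrier, counted from the separated molecules, by 3.6 kcal/mol.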